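We start with what the forecaster could see: the two structures, the bonds that change, the level, the medium and the question asked. It could see no number from the calculation. On the board we write the reaction as drawn, `C/[N:9]=[CH:1]/C.C/[N:8]=[CH:2]\N>>C[N:8]1[CH:2](N)[N:9](C)[CH:1]1C`. To name the molecules, partner A is `C/[N:8]=[CH:2]\N`, which bears C2 and N8, and partner B is `C/[CH:1]=[N:9]/C`, which bears C1 and N9.

Reading the drawing, C2 and N8 share a double bond, C2 also carries an amino group, and N8 carries a methyl group. C1 and N9 share the other double bond, and each of these two atoms carries a methyl group. Two bonds form, C2-N9 and N8-C1, and a ring of four atoms closes, with carbon and nitrogen alternating around it. C2-N8 and C1-N9 each drop to a single bond.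

Now we retell the forecaster's reasoning. The forecaster judged that a four-centre addition of two ordinary double bonds would be electronically unfavourable. It reasoned that the heteroatoms would soften the climb only in part. The forecaster reasoned that the amino group would push density onto N8 and make it the more nucleophilic nitrogen. C2 should tolerate positive charge. It expected N8 to lead the attack on C1 and N9 then to close onto C2. So N8-C1 should be considerably more advanced at the transition state, and C2-N9 should be noticeably longer. The forecaster reasoned that the bonding gained in the ring would be offset by the two double bonds lost. The transition state should therefore sit midway along the path. The forecaster concluded that the barrier would reflect both the unfavourable four-centre addition and this partial relief.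

Let us turn to the optimised structure. It has C2-N9 measuring 2.36 Å at the transition state. The forecast of 2.25 Å for C2-N9 is 0.11 Å shorter than the calculated value and counts as a hit. At the other forming bond we find N8-C1 measuring 1.51 Å. The forecast of 1.85 Å for N8-C1 is 0.34 Å longer than the calculated value. For scale, we set beside these C2-N9 measuring 1.50 Å at the product end of the path and N8-C1 measuring 1.47 Å.

For the bonding, by bond order is meant the Wiberg bond order in the IAO basis, by charge the IAO charge, at B3LYP-D3(BJ)/def2-SVP. How far has each bond come? The saddle point carries C2-N9 with a bond order of 0.26 at the transition state and N8-C1 with a bond order of 0.86. The two bonds drawn double appear there as C2-N8 with a bond order of 1.34 and C1-N9 with a bond order of 1.09. C2-N9 has covered 28% of the way to its product bond order, and N8-C1 has covered 89% of the way to its product bond order. We also note a synchronicity of 0.48 at the transition state. On average the two forming bonds stand at 58% of their change in bond order at the transition state. The blind forecast that the transition state would be central holds: the transition state is central.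

Now we follow the charge between the partners. Partner A has given up 0.42 e of charge at the transition state, and partner B has taken up 0.42 e of charge at the transition state. On the nitrogens, the path opens with N8 with a charge of -0.37 e at the reactant end of the path and reaches N8 with a charge of -0.16 e at the transition state. For the other nitrogen we pair N9 with a charge of -0.29 e at the reactant end of the path with N9 with a charge of -0.57 e at the transition state.

From here on we need energies, and unless something else is named, an energy here is an electronic energy at ωB97M-V/def2-TZVP on geometries from B3LYP-D3(BJ)/def2-SVP in the gas phase, and a barrier is counted from the separated molecules. Which orbital pair lies closest? The gap from the HOMO of partner A to the LUMO of partner B at B3LYP-D3(BJ)/def2-SVP, 6.4 eV, is smaller than the gap from the HOMO of partner B to the LUMO of partner A at B3LYP-D3(BJ)/def2-SVP, 7.7 eV. What does it cost to bring the two molecules into the geometry of the saddle point? The electronic distortion energy of partner A at B3LYP-D3(BJ)/def2-SVP in the gas phase, 13.6 kcal/mol, is smaller than that of partner B, 35.1 kcal/mol. Against that stands an electronic interaction energy of -10.9 kcal/mol between the two distorted partners at the transition state at B3LYP-D3(BJ)/def2-SVP in the gas phase. The 13.6 kcal/mol of electronic energy to distort partner A, the 35.1 kcal/mol of electronic energy to distort partner B and the electronic interaction energy of -10.9 kcal/mol between them add up to the barrier of 37.8 kcal/mol in electronic energy above the separated molecules at B3LYP-D3(BJ)/def2-SVP in the gas phase. The final figure on the board is a barrier of 42.1 kcal/mol in electronic energy above the separated molecules at ωB97M-V/def2-TZVP//B3LYP-D3(BJ)/def2-SVP in the gas phase. The blind forecast of 37.0 kcal/mol for the barrier in electronic energy above the separated molecules at ωB97M-V/def2-TZVP//B3LYP-D3(BJ)/def2-SVP in the gas phase lies 5.1 kcal/mol under the calculated value.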